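Notes on one step, as drawn: `c1c(C)c(ccc1Cl)OCc1nn2[c:7](s1)[n:5]nc(c2=O)C(C)(C)C.[CH2:6](C=C)[Br:4]>>n1n2c(=O)c(C(C)(C)C)n[n+:5]([c:7]2sc1COc1ccc(cc1C)Cl)[CH2:6]C=C.[Br-:4]`.

The forecaster's first thought was that two neutral molecules would become a cation and a bromide anion. It reasoned that charge separation would cost energy and that only attraction within the developing ion pair would offset it. The forecaster judged N5 a poor nucleophile because the fused ring system should be electron-poor. The forecaster argued that the ring carbonyl group would pull density through the bicycle. The allyl group was thought to help, and the forecaster assumed that bromide would leave easily. The forecaster concluded that the barrier would be higher than for a simple pyridine. It pictured a late transition state because a weak nucleophile and charge separation should push it there. The carbon-bromine bond should be clearly stretched, and the new nitrogen-carbon bond should be quite short.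

As drawn, the step is a substitution of halide by a pyridine-type nitrogen.

As drawn, the N5-C6 bond forms and the C6-Br4 bond breaks. In the product N5 carries a formal positive charge and Br4 stands as bromide.

The neural network potential OrbMol v2 supplied both energies and geometries.

For what comes next, gas-phase electronic energy is meant, counted from the isolated molecules, unless said otherwise.

How high is the climb? The step faces a 28.4 kcal/mol barrier. The blind forecast of 26.0 kcal/mol for the barrier lay 2.4 kcal/mol too low. The barrier belongs to one starting conformer.

Now the geometry of the saddle point. The calculated structure has N5-C6-Br4 at 170° at the saddle.

GFN2-xTB gave charges and Wiberg bond orders.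

How far have the two bonds changed? The computed structure has a bond order of 0.45 for N5-C6 in the transition structure and a bond order of 0.35 for C6-Br4. Next to them comes a bond order of 1.45 for N5-C7.

Take the bond that breaks. The computed structures have C6-Br4 measuring 1.96 Å at the reactant end of the path and C6-Br4 at 2.63 Å at the transition state. The forecast of 2.48 Å for C6-Br4 was 0.15 Å too short.

Now the bond that forms. In the calculation the two values are N5-C6 at 1.46 Å at the product end of the path and N5-C6 at 1.86 Å in the transition structure. The guess of 2.00 Å for N5-C6 lay 0.14 Å too long. The potential imitates ωB97M-V with def2-TZVPD.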